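`Fc1cc(F)cc([C:10]([CH:3]=[C:4]=[O:8])=[O:2])c1.[CH:9]#[CH:6]`

Bonds to make, by label: O2-C9 and C4-C6, in the step `Fc1cc(F)cc([C:10]([CH:3]=[C:4]=[O:8])=[O:2])c1.[CH:9]#[CH:6]>>Fc1cc(F)cc(-[c:10]2[cH:3][c:4](=[O:8])[cH:6][cH:9][o:2]2)c1`.

As drawn, from left to right, this step is a [4+2] cycloaddition of an alpha-oxoketene with an alkyne to a 4H-pyran-4-one.

Two molecules on the left, one on the right. The first on the left is `[O:8]=[C:4]=[CH:3][C:10](=[O:2])c1cc(F)cc(F)c1`, the ketene: note its two reacting ends, the carbonyl oxygen O2 and the ketene carbon C4, with C10 and C3 lying between them. Its partner is `[CH:9]#[CH:6]`, plain acetylene, whose carbons are C9 and C6. The right side is `O=c1ccoc(-c2cc(F)cc(F)c2)c1`.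

O2-C9 forms at one end and C4-C6 forms at the other, and that closes a six-membered ring of five carbons and one oxygen. Going round from O2, the ring runs C9, C6, C4, C3, C10 and back to O2.

Nothing breaks outright as drawn. What changes elsewhere is bond order: O2-C10 drops to a single bond, C3-C4 drops to a single bond, and C10-C3 rises to a double bond. C9-C6 starts as a triple bond and ends as a double bond.

Now the substituents, for my own reference. C9 and C6 each carry one hydrogen, and so does C3. C10 carries the aryl group, a phenyl ring with a fluorine at each meta position. O2 begins as a carbonyl oxygen and ends as the ring oxygen. C4 begins as the ketene carbon and ends as the ring carbonyl carbon, with O8 outside the ring.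

The level is B3LYP-D3(BJ)/def2-SVP in the gas phase, for geometries and harmonic frequencies too; a reaction energy here is the product side's energy less the reactant side's, taken between the separate, relaxed molecules of the two sides; the class is one in which two molecules become one.

In electronic energy the reaction energy is -64.4 kcal/mol, with zero-point energy -58.2 kcal/mol: this step's correction comes to +6.2 kcal/mol.

The correction is a change in zero-point energy, the energy that every vibration keeps even at absolute zero: one molecule made from two has more vibrations than the two had together.

For the 22,029 computed steps of whatever class in which two molecules become one, the largest with 28 non-hydrogen atoms, the correction has a median of +4.5 kcal/mol, and four in five lie between +3.4 kcal/mol and +5.6 kcal/mol; for a step whose class is not counted, that gives: electronic reaction energy plus 4.5 kcal/mol, margin 1.1 kcal/mol. That count is mostly of cycloadditions, though, and a whole class of any kind can lie outside its margin.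

Counting this class alone, 277 steps give a median correction of +5.6 kcal/mol, four in five between +5.1 kcal/mol and +6.2 kcal/mol; the step told here stands at the upper end of that range.

Knowing the class sharpens the estimate: add 5.6 kcal/mol to the electronic reaction energy of a further step to reach the one with zero-point energy, margin 0.6 kcal/mol (how far that range reaches from its median); it is the correction's spread that the margin measures: how accurate the reaction energy is at this level is another matter.

On this step, by the count of molecules alone, -64.4 kcal/mol plus 4.5 kcal/mol gives -59.9 kcal/mol, 1.7 kcal/mol from the computed -58.2 kcal/mol: outside the count's margin of 1.1 kcal/mol.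

Worked with the class's median, -64.4 kcal/mol plus 5.6 kcal/mol comes to -58.8 kcal/mol, 0.6 kcal/mol from the computed -58.2 kcal/mol, inside the class's margin of 0.6 kcal/mol; here the class's rule comes nearer. With the geometries unchanged, a better level, ωB97M-V/def2-TZVP, gives this step an electronic reaction energy of -57.0 kcal/mol.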